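`C[NH:1][CH2:6][C@@:8](C)(N)[N:2](C)C`

As drawn, C8 carries four different groups: a methyl group, a free amino group, the dimethylamino nitrogen N2 and the methylene carbon C6. C6 is a plain methylene with one other neighbour, N1, the nitrogen of a methylamino group that keeps its own hydrogen. The step is `C[NH:1][CH2:6][C@@:8](C)(N)[N:2](C)C>>C[NH:1][C@@:8](C)(N)[CH2:6][N:2](C)C`. The two nitrogens change places across C6 and C8: C8-N2 and C6-N1 break, while C8-N1 and C6-N2 form. The reacting atoms make a ring of four at the transition state.

From these structures one would expect C8-N2 to be the weakest link, because the free amino group on C8 should help carry a positive charge there. The forecaster pictured N1 swinging toward C8 as that bond stretched. It reasoned that the C6 side would respond only then, for want of such help at a primary carbon. The forecaster expected C6-N2 to change before C6-N1. It judged that the transition state should be late, with the C6 side still to complete. The path should then run in two stages, the C8 side and then the C6 side. The barrier should come from the cost of breaking a carbon-nitrogen bond, offset in part by that help on C8 and by N1 bridging the two carbons.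

Now the calculation. Energies are given in electronic energy at B3LYP-D3(BJ)/def2-SVP in the gas phase, unless something else is named, and a barrier is counted from the minimum at the reactant end of the path. The charges are IAO charges and the bond orders are of Wiberg's kind, in the IAO basis.

Follow C8, which starts out bonded to N2, and N1, which starts out on C6. 49% into the stretch of the path in which the bonds change, the electronic energy at B3LYP-D3(BJ)/def2-SVP in the gas phase stands at 86.9 kcal/mol above the minimum at the reactant end of the path; C8-N1 is 2.28 Å long (bond order 0.16), C6-N2 is 2.08 Å long (0.24), C8-N2 is 2.39 Å long (0.24), C6-N1 is 1.84 Å long (0.58).

Where does the transition state lie? The transition state lies at 55% of the stretch of the path in which the bonds change. Among C6, C8, N1 and N2, 55% into the stretch of the path in which the bonds change, the electronic energy at B3LYP-D3(BJ)/def2-SVP in the gas phase stands at 89.5 kcal/mol above the minimum at the reactant end of the path; C8-N1 is 2.26 Å long (bond order 0.24), C6-N2 is 2.00 Å long (0.37), C8-N2 is 2.42 Å long (0.16), C6-N1 is 1.92 Å long (0.43).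

Which of the bonds stand further along at that point? At the transition state, C8-N2 is further along than C6-N2, and at the transition state, C8-N1 is less advanced than C6-N1. The blind forecast that the transition state would be late does not hold: the four forming and breaking bonds have made 51% of their change in bond order at the transition state, on average: by that measure (under 40% early, over 60% late) it is central; where it lies on the way, in per cent of the stretch, is another measure.

How high is that saddle point? The calculation gives a barrier in electronic energy above the minimum at the reactant end of the path at ωB97M-V/def2-TZVP//B3LYP-D3(BJ)/def2-SVP in the gas phase that comes to 98.4 kcal/mol. Next to it stands a barrier in electronic energy above the minimum at the reactant end of the path at B3LYP-D3(BJ)/def2-SVP in the gas phase that comes to 89.5 kcal/mol. The blind forecast of 42.0 kcal/mol for the barrier in electronic energy above the minimum at the reactant end of the path at B3LYP-D3(BJ)/def2-SVP in the gas phase was 47.5 kcal/mol too low.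

Do the bonds change together or one after the other? Along the path C8-N2 changes before C8-N1, and along the path C8-N2 changes before C6-N2. The blind forecast that the path would run in two stages does not hold: the path runs in one stage. For the pair of bonds at C6, the forecast that C6-N2 would change before C6-N1 along the path has the numbers leaning against it: they put C6-N1 ahead at the transition state, though not by enough on every measure for a firm call.

Past the saddle point, the bonds to watch are C8-N1 and C6-N2, the two that form. 98% into the stretch of the path in which the bonds change, the electronic energy at B3LYP-D3(BJ)/def2-SVP in the gas phase stands at 24.3 kcal/mol above the minimum at the reactant end of the path; C8-N1 is 1.81 Å long (bond order 0.79), C6-N2 is 1.44 Å long (1.00), C8-N2 is 2.57 Å long (0.04), C6-N1 is 2.39 Å long (0.02).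

The point at 98% of that stretch is not the path's end: its energy stands 23.8 kcal/mol above the minimum at the product end of the path. The step has a reaction energy of 0.5 kcal/mol in electronic energy between the minima at the two ends of the path at B3LYP-D3(BJ)/def2-SVP in the gas phase.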